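For the step `N/[CH:7]=[N:9]/[O:8][CH:3]=O>>N[CH:7]1[N:9]([CH:3]=O)[O:8]1`, which bonds have to be made and broken, how far apart do its barriers lie in two kinds of calculation, and what does that say for a next step of its class?

A carbon-nitrogen bond forms, a carbon-oxygen bond forms, a carbon-oxygen bond breaks and a carbon-nitrogen double bond becomes a single bond: this step and the other members of its class, steps that start from one molecule, taken from a public data set and computed anew, share this pattern of bonds. In the steps of one class the same bonds change and the same ones share an atom; the members have at most 9 non-hydrogen atoms.

C3-N9 and C7-O8 have to be made, C3-O8 has to be broken, and C7-N9 drops to a single bond. The reactant is an open chain with no ring. C7 carries an amino group and one hydrogen and is double-bonded to N9. N9 carries no hydrogen and has a single bond to O8. O8 is the ester oxygen of a formate: it is bonded to C3, and C3 carries one hydrogen and a carbonyl oxygen. C3 stands two bonds from N9, with O8 between them, and C7 stands two bonds from O8, with N9 between them. At the saddle point the reacting atoms C3, O8, N9 and C7 form a ring of four atoms. The product is an oxaziridine, a three-membered ring of C7, N9 and O8. N9 now bears the formyl group, with C3 as its amide carbon, C7 bears the amino group and a hydrogen beside its two ring bonds, and O8 bears nothing beyond its two ring bonds.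

Counted from the minimum at the reactant end of the path: electronic energies, gas phase, geometries from B3LYP-D3(BJ)/def2-SVP throughout. The barrier of this step: 62.2 kcal/mol at B3LYP/def2-SVP; 61.6 kcal/mol at B3LYP-D3(BJ)/def2-SVP; the move, -0.6 kcal/mol. Its class, 74 steps computed alike, has a median of -0.4 kcal/mol for that change, with eight of ten from -1.6 kcal/mol to +0.2 kcal/mol: this step lies inside that span. A small median move, -0.4 kcal/mol: the allowance is what to mind; the barrier at B3LYP-D3(BJ)/def2-SVP of a next step computed alike is estimated by its barrier at B3LYP/def2-SVP with the class's median added, give or take 1.2 kcal/mol: it held in eight of ten or more of these steps. With nothing added this step's barriers at B3LYP/def2-SVP and at B3LYP-D3(BJ)/def2-SVP lie 0.6 kcal/mol apart; with the median added the sum reads 61.8 kcal/mol and misses by 0.2 kcal/mol: within the allowance. This step is itself among the 74 steps counted.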